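The forecaster saw the two drawn molecules, the list of bonds that change, the shape asked about and the kind of energy wanted; it saw no computed length, no bond order and no energy. The reaction is `Cl[C:5]([CH:9]=[CH2:3])=[CH2:1].O=C[C:4](Br)=[CH2:8]>>O=C[C@:4]1(Br)[CH2:1][C:5](Cl)=[CH:9][CH2:3][CH2:8]1`, and partner A is `[CH2:3]=[CH:9][C:5](=[CH2:1])Cl`, which bears C1, C3, C5 and C9, and partner B is `[CH2:8]=[C:4](Br)C=O`, which bears C4 and C8. Read off the drawings, the four-carbon chain C1, C5, C9, C3 meets the pair C8 and C4, and a six-membered carbocycle results. C3-C8 forms and C1-C4 forms. C9-C5 rises to a double bond, while C3-C9, C5-C1 and C8-C4 each drop to a single bond. C5 bears the chlorine. C4 bears both the bromine and the aldehyde group, and C8 is a plain methylene end. The path in question is the exo one, with the aldehyde's carbonyl group s-cis to the C8-C4 double bond.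

From these features the forecaster reasoned toward unequal bond formation. It reasoned that C8 should be the electrophilic carbon of its molecule, since it is conjugated with the carbonyl group. The forecaster judged C4 to be the harder carbon to approach, because two substituents stand on it. The forecaster thought that chlorine on C5 would make C1 the more nucleophilic terminus and leave C3 as the plainer end. Even so, the forecaster argued that the pairing at C3-C8 should be the stronger electronic match, and that this contact would therefore be the tighter one at the saddle point. The contact C1-C4 was expected to remain the longer of the two. On the barrier, the forecaster assumed that additions of this type would share a common range, and it reasoned that the bromine and the aldehyde group should keep this case within that range despite the regiochemical pairing. With both contacts expected to be long, the forecaster concluded that the saddle point should lie near the reactant side.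

The geometry comes next. At the methylene end of partner B, the optimised structure has C3-C8 at 2.02 Å at the transition state; the forecast of 2.15 Å for C3-C8 is 0.13 Å longer than the calculated value and counts as a hit. For the contact at the carbon that bears the bromine, the calculation finds C1-C4 at 2.63 Å. The forecast of 2.45 Å for C1-C4 is 0.18 Å shorter than the calculated value. At the far end both contacts are ordinary single bonds, with C3-C8 at 1.54 Å at the product end of the path and C1-C4 at 1.54 Å.

How far has each bond come in electronic terms? Here the charges are IAO charges and the bond orders are of Wiberg's kind, in the IAO basis, at B3LYP-D3(BJ)/def2-SVP. On that footing C3-C8 has covered 48% of the way to its product bond order at the transition state, and C1-C4 has covered 20% of the way to its product bond order. The bonds that only change order give the companion view on partner A: C3-C9 with a bond order of 1.43, C5-C1 with a bond order of 1.56 and C9-C5 with a bond order of 1.32. In partner B the analysis shows C8-C4 with a bond order of 1.42. The unevenness is condensed into a synchronicity of 0.59 at the transition state, and the path has a single stage. As a summary measure, on average the two forming bonds stand at 34% of their change in bond order at the transition state. Regarding position along the path, the blind forecast that the transition state would be early holds: the transition state is early.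

Charge flow can be read alongside the frontier orbitals. In the computed populations partner A has given up 0.12 e of charge at the transition state. For the two possible orbital pairings, the gap from the HOMO of partner B to the LUMO of partner A at B3LYP-D3(BJ)/def2-SVP, 6.2 eV, is larger than the gap from the HOMO of partner A to the LUMO of partner B at B3LYP-D3(BJ)/def2-SVP, 4.3 eV.

Energies remain, and a convention is needed for them: what follows is electronic energy at ωB97M-V/def2-TZVP on geometries from B3LYP-D3(BJ)/def2-SVP in the gas phase wherever nothing else is named, with each barrier counted from the separated molecules. The ring closure comes out with a -49.8 kcal/mol reaction energy in electronic energy between the separate, relaxed molecules of the two sides at ωB97M-V/def2-TZVP//B3LYP-D3(BJ)/def2-SVP in the gas phase. A decomposition at the saddle point is available at the level of the geometries. In it, the electronic distortion energy of partner B at B3LYP-D3(BJ)/def2-SVP in the gas phase, 10.4 kcal/mol, is smaller than that of partner A, 18.4 kcal/mol. Set against these costs is an electronic interaction energy of -18.7 kcal/mol between the two distorted partners at the transition state at B3LYP-D3(BJ)/def2-SVP in the gas phase. The same level yields a 10.0 kcal/mol barrier in electronic energy above the separated molecules at B3LYP-D3(BJ)/def2-SVP in the gas phase. With the single-point energies the climb is a 17.6 kcal/mol barrier in electronic energy above the separated molecules at ωB97M-V/def2-TZVP//B3LYP-D3(BJ)/def2-SVP in the gas phase. The blind forecast of 17.0 kcal/mol for the barrier in electronic energy above the separated molecules at ωB97M-V/def2-TZVP//B3LYP-D3(BJ)/def2-SVP in the gas phase lies 0.6 kcal/mol under the calculated value and counts as a hit.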